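In `C[C:8]([CH3:5])=[CH:9][CH-:10][N+:7]#[C:2]c1ccc(Cl)cc1>>C[C:8](=[CH2:5])/[CH:9]=[CH:10]\[N:7]=[CH:2]\c1ccc(Cl)cc1`, H5-C5 has to break and H5-C2 has to form. Those are the two bonds to keep your eye on today.

As drawn, from left to right, this step is a [1,6] shift of hydrogen from a methyl group, cis to the dipole on the far carbon of the vinyl group, to the nitrile carbon of a C-vinyl nitrile ylide, giving a 2-azatriene.

What do the atoms tell you? C5 is a methyl carbon on C8, and C8 carries a double bond to C9. C9 is attached to C10, which bears the negative charge as drawn. C10 is joined to N7, which bears the positive charge and a triple bond to C2, and C2 holds the chlorophenyl ring. Count along the chain from C5 through C8, C9, C10 and N7 to C2: that is the path the labels trace between the old and new partners of H5. In the product, C5-C8 rises to a double bond, C8-C9 drops to a single bond and C9-C10 rises to a double bond. N7 now has a double bond to C2, and the formal charges are gone.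

So what is open? How high is the barrier of this step? Does one saddle point carry one number, or several? And where does the step end?

Before any number, settle the convention: unless the sentence names something else, read every energy as electronic energy at ωB97M-V/def2-TZVP on geometries from B3LYP-D3(BJ)/def2-SVP in the gas phase and every barrier as measured from the reactant at its lowest located minimum. The calculation gives this step a barrier that comes to 15.4 kcal/mol above the reactant at its lowest located minimum, in electronic energy at ωB97M-V/def2-TZVP//B3LYP-D3(BJ)/def2-SVP in the gas phase.

Is that the whole story of the barrier? Hold the structures fixed and change only the level of theory. Keeping the structures of the saddle point and of the minima on both sides as B3LYP-D3(BJ)/def2-SVP gave them, the barrier in electronic energy above the reactant at its lowest located minimum in the gas phase is 12.5 kcal/mol at B3LYP-D3(BJ)/def2-SVP, 15.0 kcal/mol at M06-2X/6-31G(d), 12.2 kcal/mol at PBE0-D3(BJ)/def2-TZVP, 13.2 kcal/mol at ωB97X-D/def2-SVP and 15.4 kcal/mol at ωB97M-V/def2-TZVP.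

Now set each alternative against the level that supplied the structures, one comparison at a time. Take this one: from B3LYP-D3(BJ)/def2-SVP to M06-2X/6-31G(d)//B3LYP-D3(BJ)/def2-SVP the barrier, counted from the reactant at its lowest located minimum, rises by 2.5 kcal/mol; both barriers are in electronic energy in the gas phase. Next, from B3LYP-D3(BJ)/def2-SVP to PBE0-D3(BJ)/def2-TZVP//B3LYP-D3(BJ)/def2-SVP the barrier, counted from the reactant at its lowest located minimum, moves by 0.3 kcal/mol: the two values count as about the same; both barriers are in electronic energy in the gas phase. The third comparison runs the same way: from B3LYP-D3(BJ)/def2-SVP to ωB97X-D/def2-SVP//B3LYP-D3(BJ)/def2-SVP the barrier, counted from the reactant at its lowest located minimum, moves by 0.7 kcal/mol: the two values count as about the same; both barriers are in electronic energy in the gas phase.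

What happens when you surround the molecule with a continuum? Take one solvent with its two models. Here, at B3LYP-D3(BJ)/def2-SVP, in electronic energy, a conductor-like polarizable continuum model of acetonitrile in place of the gas phase raises the barrier, counted from the reactant at its lowest located minimum, by 1.2 kcal/mol, and at B3LYP-D3(BJ)/def2-SVP, in electronic energy, the SMD (solvation model based on density) continuum model of acetonitrile in place of the gas phase raises the barrier, counted from the reactant at its lowest located minimum, by 1.8 kcal/mol. Turn to the second solvent. There, at B3LYP-D3(BJ)/def2-SVP, in electronic energy, a conductor-like polarizable continuum model of toluene in place of the gas phase moves the barrier, counted from the reactant at its lowest located minimum, by 0.6 kcal/mol: the two values count as about the same, and at B3LYP-D3(BJ)/def2-SVP, in electronic energy, the SMD (solvation model based on density) continuum model of toluene in place of the gas phase raises the barrier, counted from the reactant at its lowest located minimum, by 1.2 kcal/mol.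

Where does the step lead, then?

The path shows a -23.6 kcal/mol reaction energy between the minima at the two ends of the path, in electronic energy at ωB97M-V/def2-TZVP//B3LYP-D3(BJ)/def2-SVP in the gas phase.

The same path shows a -18.5 kcal/mol reaction energy between the minima at the two ends of the path, in electronic energy at B3LYP-D3(BJ)/def2-SVP in the gas phase.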